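In `C[N-:8][N+:9]#[C:2]C(F)(F)F.CN(C)[C:5]#[N:1]>>CN(C)[c:5]1[n:8](C)[n:9][c:2](C(F)(F)F)[n:1]1`, a methyl group sits on N8, a trifluoromethyl group on C2 and a dimethylamino group on C5, while N9 and N1 bear no substituent. One molecule is an open chain of three atoms: C2 is triple-bonded to N9, which carries the formal positive charge, and N9 is singly bonded to N8, which carries the formal negative charge. The other molecule is neutral: its cyano group, with C5 triple-bonded to N1, stands directly on the dimethylamino nitrogen. The carbon end of the chain, C2, binds the cyano nitrogen N1, forming C2-N1, and the nitrogen end of the chain, N8, binds the cyano carbon C5, forming N8-C5; both bonds form in the same step, and no bond breaks as drawn. The product is neutral and holds a new ring of five atoms, three of them nitrogen and two carbon. C2-N9 and N1-C5, triple bonds in the reactants, now stand in that ring.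

We have computed 55 reactions of this reaction's class ourselves and counted them into a card (the numbers of one class's reactions, counted together); as drawn, each of them is a 1,3-dipolar cycloaddition of a nitrile imine to a nitrile; all of them pair a nitrile imine with a nitrile whose cyano group stands on a saturated carbon or an aromatic ring, a cyanoformate ester, a carbamoyl cyanide, a sulfonyl cyanide, or an N,N-disubstituted cyanamide. The setting: electronic energy, ωB97M-V/def2-TZVP//B3LYP-D3(BJ)/def2-SVP, the gas phase; a barrier is measured from the separated molecules. The card's barriers have a median of 5.7 kcal/mol; eight of ten lie between 2.1 kcal/mol and 8.5 kcal/mol. The card checks itself: one member is left out and estimated by the median of the rest, and so each in turn; the mean miss is 2.3 kcal/mol, and 47% of the members are met within two kcal/mol. Made without this reaction, the estimate is 5.6 kcal/mol. Computed for this reaction itself, the barrier is 7.2 kcal/mol. Of the card's barriers eight in ten fill a range, and this one lies inside it. The estimate missed by 1.6 kcal/mol, too low; that is smaller than the card's mean error of 2.3 kcal/mol. At the saddle point, in eight of ten of the card's reactions C2-N1 measures between 1.96 Å and 2.38 Å; the card's estimate is 2.11 Å, the calculated length 1.93 Å; in eight of ten of the card's reactions N8-C5 measures between 2.14 Å and 2.70 Å; the card's estimate is 2.34 Å, the calculated length 2.93 Å. Which of the two forming bonds is the longer, the estimate has right: N8-C5.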